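`C[C:9]1=[CH:6][CH2:7][O:1][S@:5](=O)[CH2:2]1`

Start with the ring of six reacting atoms at the saddle point: O1, S5, C2, C9, C6 and C7, in the arrangement called endo. Every bond that changes in this step lies between two of them. The whole step, with its labels, is `C[C:9]1=[CH:6][CH2:7][O:1][S@:5](=O)[CH2:2]1>>C[C:9]([CH:6]=[CH2:7])=[CH2:2].O=[S:5]=[O:1]`.

What do you see in the starting molecule `C[C:9]1=[CH:6][CH2:7][O:1][S@:5](=O)[CH2:2]1`? O1 is bonded to S5 and to C7. S5 carries a further oxygen atom and is bonded to C2. C2 is joined to C9, the carbon that bears the methyl group, and C9 is doubly bonded to C6, which is joined to C7.

Now look at the right-hand side. You find two molecules, `[CH2:7]=[CH:6][C:9](=[CH2:2])C` and `O=[S:5]=[O:1]`. Which bonds have to go for the sulfur fragment to leave? C2-S5 breaks, and C7-O1 breaks. What happens to the carbon chain that remains? C2-C9 rises to a double bond and C6-C7 rises to a double bond, while C9-C6 drops to a single bond. On the sulfur side, O1-S5 rises to a double bond.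

The saddle point and the minima on both sides were optimised at B3LYP-D3(BJ)/def2-SVP; every other level you meet below is a single point on those geometries. That leaves you with questions. How high is the barrier at the geometry's own level? What do the other levels make of this saddle point? And what does each of them give for the reaction energy?

Before any energy, fix the convention: unless something else is named, an energy here is an electronic energy at B3LYP-D3(BJ)/def2-SVP in the gas phase, and a barrier is counted from the reactant at its lowest located minimum.

How high is the climb, then? Going through the levels by name, with the saddle point and the minima on both sides kept as optimised at B3LYP-D3(BJ)/def2-SVP, the barrier in electronic energy above the reactant at its lowest located minimum in the gas phase comes to 19.4 kcal/mol at B3LYP-D3(BJ)/def2-SVP, 18.4 kcal/mol at B3LYP-D3(BJ)/6-31G(d), 24.2 kcal/mol at M06-2X/def2-TZVP and 22.6 kcal/mol at ωB97X-D/def2-TZVP.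

Next, the energy of the two products against the starting ring. At the geometry's own level you have a reaction energy of 15.4 kcal/mol in electronic energy between the separate, relaxed molecules of the two sides at B3LYP-D3(BJ)/def2-SVP in the gas phase. With the other basis set for this method the computed value is a reaction energy of 14.4 kcal/mol in electronic energy between the separate, relaxed molecules of the two sides at B3LYP-D3(BJ)/6-31G(d)//B3LYP-D3(BJ)/def2-SVP in the gas phase. The third level in our order yields a reaction energy of 12.0 kcal/mol in electronic energy between the separate, relaxed molecules of the two sides at M06-2X/def2-TZVP//B3LYP-D3(BJ)/def2-SVP in the gas phase. The fourth returns a reaction energy of 7.4 kcal/mol in electronic energy between the separate, relaxed molecules of the two sides at ωB97X-D/def2-TZVP//B3LYP-D3(BJ)/def2-SVP in the gas phase.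

Finally, set the barriers against the one of the geometry's own level, in the same order of levels. What is the shift for the third level? Here going from B3LYP-D3(BJ)/def2-SVP to M06-2X/def2-TZVP//B3LYP-D3(BJ)/def2-SVP, in electronic energy in the gas phase, raises the barrier, counted from the reactant at its lowest located minimum, by 4.7 kcal/mol. And for the fourth, going from B3LYP-D3(BJ)/def2-SVP to ωB97X-D/def2-TZVP//B3LYP-D3(BJ)/def2-SVP, in electronic energy in the gas phase, raises the barrier, counted from the reactant at its lowest located minimum, by 3.2 kcal/mol.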